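The forecaster's first thought on seeing the structures was that this would be an unusual acyl transfer within one molecule. Let me set out what is drawn before I follow that reasoning.

The reactant is `C[N:4](O)[C:9](=O)C[C:8](N)=[O:6]`. Two carbonyl carbons sit on either side of a methylene group. C9 carries N4, and N4 carries a methyl group and a hydroxyl group. C8 carries an amino group and is doubly bonded to O6. The product is `C[N:4](O)[C@:8]1(N)C[C:9](=O)[O:6]1`. It holds a ring of four atoms as drawn, with an oxygen in it. To get there, N4-C8 forms. C9-O6 forms too. N4-C9 breaks. C8-O6 drops to a single bond. The nitrogen changes its carbon, and the oxygen closes the ring.

Now the forecast. The forecaster reasoned that the amide character at both carbonyl carbons would have to be given up. It reasoned that a small ring would have to be built up on the way to the saddle point. The forecaster judged the amide oxygen to be a poor nucleophile. It expected no help from charge, from a catalyst or from the medium. From all this the forecaster expected a high barrier.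

On the geometry, the forecaster thought the product should lie above the reactant, so it expected a transition state that looks like the product. It pictured N4-C8 as already fairly short there. It expected N4-C9 to be stretched only somewhat beyond its amide length. The overall guess was a late transition state.

Now I go to the calculation. I take geometry first. The reacting atoms N4, C8, O6 and C9 form a ring of four atoms at the saddle point. I start with the new bond to nitrogen. The optimised saddle point has N4-C8 measuring 1.61 Å at the transition state, against N4-C8 measuring 1.47 Å at the product end of the path. On this length, the blind forecast of 1.75 Å for N4-C8 at the transition state is 0.14 Å longer than the calculated value and counts as a hit.

Next the bond that nitrogen gives up. The path starts with N4-C9 measuring 1.39 Å at the reactant end of the path, and the saddle point has N4-C9 measuring 1.90 Å at the transition state. The forecast of 1.80 Å for N4-C9 is 0.10 Å shorter than the calculated value and counts as a hit.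

The ring closure is left. The calculation finds C9-O6 measuring 1.98 Å, and the finished ring has C9-O6 measuring 1.38 Å at the product end of the path. What moves at the saddle point? The structure has a single imaginary frequency of 342i cm-1. Within that motion, of the stretching of the three forming and breaking bonds in the imaginary mode, C9-O6 makes up 52%.

Now the height. A convention before any energy: energies are given in electronic energy at M06-2X/def2-TZVP//B3LYP-D3(BJ)/def2-SVP in the gas phase, unless something else is named, and a barrier is counted from the minimum at the reactant end of the path. The climb from the reactant comes out as a 72.6 kcal/mol barrier in electronic energy above the minimum at the reactant end of the path at M06-2X/def2-TZVP//B3LYP-D3(BJ)/def2-SVP in the gas phase. Set against it, the blind forecast of 50.0 kcal/mol for the barrier in electronic energy above the minimum at the reactant end of the path at M06-2X/def2-TZVP//B3LYP-D3(BJ)/def2-SVP in the gas phase lies 22.6 kcal/mol under the calculated value.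

The other end of the path needs a number too. The computed result is a reaction energy of 23.5 kcal/mol in electronic energy between the minima at the two ends of the path at M06-2X/def2-TZVP//B3LYP-D3(BJ)/def2-SVP in the gas phase.

How far have the bonds come at the top? One more convention: charges are IAO charges and bond orders are Wiberg bond orders in the IAO basis, at B3LYP-D3(BJ)/def2-SVP. I take the bonds one at a time. N4-C8 has covered 75% of the way to its product bond order at the transition state. N4-C9 has covered 62% of the way to its product bond order. C9-O6 has covered 34% of the way to its product bond order. For the two new bonds side by side, the bond order of C9-O6 at the transition state, 0.36, is smaller than that of N4-C8, 0.71. As for the sequence, along the path N4-C8 changes before C9-O6, and along the path C9-O6 lags behind N4-C9. I also check the carbonyl bond at C8, which shows a bond order of 1.12 for C8-O6 at the transition state. The oxygen carries -0.47 e on O6 at the reactant end of the path and -0.60 e on O6 at the transition state.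

One number gathers the three bonds: on average the three forming and breaking bonds stand at 57% of their change in bond order. That brings me to where the saddle point stands on the path: the blind forecast that the transition state would be late does not hold: the saddle point is central.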